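`c1cc(-c2cc[c:9]([N:6]=[N+:5]=[N-:3])[n:4]c2)ccn1`

The bonds to make and to alter are N4-N3, C9-N6 and N5-N3, in this reaction: `c1cc(-c2cc[c:9]([N:6]=[N+:5]=[N-:3])[n:4]c2)ccn1>>c1cc(-c2cc[c:9]3[n:6][n:5][n:3][n:4]3c2)ccn1`. As drawn, from left to right, this step is an azide-tetrazole ring closure.

The starting material is two pyridine rings joined by one carbon-carbon bond. One of these rings carries nothing further. The other carries the azide on C9, the ring carbon next to its nitrogen, N4. The link to the second pyridine stands on the ring carbon para to C9. C9 bears N4, N6 and one ring carbon, and N4 bears no hydrogen and no group. The azide chain runs from C9 through N6 and N5 to N3. N6 is joined to C9 and N5, N5 carries the formal plus charge, and the end atom N3 carries the formal minus charge and is bonded to N5 alone.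

No bond has to be cut as drawn. One bond is made: N4-N3 forms, joining the end of the azide to the ring nitrogen, so a ring closes. C9-N6 is drawn single in the azide and N5-N3 is drawn double there, and in the product both lie in the new ring.

The product has a new five-membered ring of C9, N6, N5, N3 and N4, which shares C9 and N4 with the six-membered ring, and N4 now bears three ring bonds. Its drawn structure carries no formal charges. The second pyridine ring stands as it did in the starting material.

The geometries come from B3LYP-D3(BJ)/def2-SVP; the barriers, electronic energies in the gas phase, count from the reactant at its lowest located minimum. The barrier of this step: 20.9 kcal/mol at B3LYP-D3(BJ)/def2-SVP; 20.8 kcal/mol at B3LYP-D3(BJ)/def2-TZVP; the move, -0.1 kcal/mol. In its class, 355 steps computed alike, the same change comes to -0.1 kcal/mol in the median and to between -0.5 kcal/mol and +0.7 kcal/mol in eight of ten: this step lies inside that span. The class's median move, -0.1 kcal/mol, is small: what counts on a next step of this class computed alike is the allowance: the barrier at B3LYP-D3(BJ)/def2-SVP with the median added came within 0.8 kcal/mol of the barrier at B3LYP-D3(BJ)/def2-TZVP in eight of ten or more of these steps. For this step the sum is 20.8 kcal/mol and the barrier at B3LYP-D3(BJ)/def2-TZVP 20.8 kcal/mol: 0.0 kcal/mol apart, within the allowance.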